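The question is how the four-membered ring of `CC(=O)O[C@H:1]1[C:2](=O)[C:6](C)=[C:7]1C` opens, over what barrier, and where on the path the transition state lies.

C1 is the saturated ring carbon, and it bears the acetoxy group and one hydrogen. Its neighbour C2 is the ring carbonyl carbon. C6, bonded to C2, carries a methyl group, and C7, bonded to C1, carries a second methyl group. C6 and C7 are joined by the ring double bond. The step as drawn is `CC(=O)O[C@H:1]1[C:2](=O)[C:6](C)=[C:7]1C>>CC(=O)O/[CH:1]=[C:7](/C)[C:6](C)=[C:2]=O`.

The step drawn here, read from left to right, is an electrocyclic ring opening of a cyclobutenone to a vinylketene.

Read from the two structures, C2-C1 breaks and no new bond forms between atoms that were apart. C2-C6 rises to a double bond, which gives the ketene unit at C2. C7-C1 rises to a double bond, and C6-C7 drops to a single bond. The acetoxy group stays on C1, and the methyl groups stay on C6 and C7.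

The forecaster reasoned that the cleavage of C2-C1 and the shift of the pi bonds would be the same motion. No intermediate should then be possible. The path should run in one stage through one transition state.

The height of the barrier was thought to hang on the substituents. The forecaster thought that the methyl groups on C6 and C7 would nudge the barrier down. The forecaster judged that the acetoxy group on C1 would be the decisive one. An oxygen donor on the breaking carbon should lower the barrier when it turns outward, away from the ketene. The forecaster reasoned that the lone pair of that oxygen would mix with the breaking sigma orbital. The forecaster also reasoned that the acetoxy oxygen would end up on the same side of the new double bond as C6. That would mean an inward turn during the opening. An inward turn should forfeit the stabilization and add repulsion between the oxygen lone pairs and the ketene terminus. The forecaster concluded that the barrier would stand above that of a plain cyclobutenone with a donor free to turn outward.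

The forecaster assumed that the step would be close to thermoneutral. The transition state should then sit central, roughly midway through the bond changes.

Now the path itself, for which two conventions are needed. Unless something else is named, an energy here is an electronic energy at B3LYP-D3(BJ)/def2-SVP in the gas phase, and a barrier is counted from the minimum at the reactant end of the path. By bond order is meant the Wiberg bond order in the IAO basis.

The bond to watch is C2-C1, the one that breaks. Where does it stand on the way up to the saddle point?

25% into the stretch of the path in which the bonds change, the electronic energy at B3LYP-D3(BJ)/def2-SVP in the gas phase stands at 25.7 kcal/mol above the minimum at the reactant end of the path; C2-C1 is 1.86 Å long (bond order 0.70).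

Next comes the top of the path. Where does the transition state lie?

The transition state lies at 56% of the stretch of the path in which the bonds change. The climb to it comes out as a 35.3 kcal/mol barrier in electronic energy above the minimum at the reactant end of the path at B3LYP-D3(BJ)/def2-SVP in the gas phase. Beside that stands a 39.0 kcal/mol barrier in electronic energy above the minimum at the reactant end of the path at ωB97M-V/def2-TZVP//B3LYP-D3(BJ)/def2-SVP in the gas phase. On the height of the barrier, the blind forecast of 32.0 kcal/mol for the barrier in electronic energy above the minimum at the reactant end of the path at B3LYP-D3(BJ)/def2-SVP in the gas phase lies 3.3 kcal/mol under the calculated value.

Measured on the breaking bond alone, C2-C1 reaches half of its change at 48% of the stretch of the path in which the bonds change. The place of the saddle point is the next matter. The blind forecast that the transition state would be central does not hold: judged by how far the bond changes have come, the transition state is late.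

The forecast that the path would run in one stage holds: along the path the bonds change in one stage.

Past the saddle point, C2-C1 is again the bond to read.

94% into the stretch of the path in which the bonds change, the electronic energy at B3LYP-D3(BJ)/def2-SVP in the gas phase stands at 25.0 kcal/mol above the minimum at the reactant end of the path; C2-C1 is 2.47 Å long (bond order 0.12). At 94% of that stretch the path is not yet at its end: the energy there lies 24.2 kcal/mol above the minimum at the product end of the path. The calculation gives a reaction energy of 0.8 kcal/mol in electronic energy between the minima at the two ends of the path at B3LYP-D3(BJ)/def2-SVP in the gas phase.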